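Which bonds have to be made and broken? Read them off the labels in this reaction: `C[N-:4][N+:2]#[C:8]C(F)(F)F.N#C[C:1](C#N)=[CH2:9]>>C[N:4]1[N:2]=[C:8](C(F)(F)F)[CH2:9][C:1]1(C#N)C#N`. The step drawn here, read from left to right, is a 1,3-dipolar cycloaddition of a nitrile imine to an alkene. Two bonds have to be made: C8-C9 and N4-C1. And which has to be broken? None outright: C9-C1 drops to a single bond, and that is the one change you see at the alkene. What are the two molecules? On the left stands the nitrile imine `C[N-:4][N+:2]#[C:8]C(F)(F)F`, a chain of three atoms: N4, N2 and C8. N4 bears the formal negative charge and carries a methyl group. N2, in the middle, bears the formal positive charge and is triply bonded to C8, and C8 carries a trifluoromethyl group. The partner is the alkene `[CH2:9]=[C:1](C#N)C#N`, a unit of two carbons. C9 is a methylene end with two hydrogens, and C1 carries two cyano groups and no hydrogen. Which end meets which? Follow the labels: C8, with its trifluoromethyl group, pairs with the methylene carbon C9, and N4, with its methyl group, pairs with C1, the carbon with the two cyano groups. Each end of the chain attaches to one end of the alkene, and a ring closes. What is new in the product `C[N:4]1[N:2]=[C:8](C(F)(F)F)[CH2:9][C:1]1(C#N)C#N`? A five-membered ring of N4, N2, C8, C9 and C1, with its one double bond between N2 and C8 and neither formal charge left. N4 now bears C1 beside its methyl group, C1 bears N4 and C9 beside its two cyano groups, and C9 is a ring methylene between C8 and C1. Barriers from the complex of the two partners, in electronic energy, in the gas phase, on geometries optimised at B3LYP-D3(BJ)/def2-SVP. The two molecules first bind to a complex that lies 5.6 kcal/mol below them at M06-2X/def2-TZVP; the saddle point lies above that complex and 1.4 kcal/mol below the separated molecules: hence the barriers here count from the complex. 4.2 kcal/mol at M06-2X/def2-TZVP, 4.4 kcal/mol at ωB97M-V/def2-TZVP: this step's barrier moves by +0.2 kcal/mol between the two. Among the 285 steps of its class computed alike the median move is -1.0 kcal/mol; between -1.4 kcal/mol and -0.5 kcal/mol lie eight of ten: this step lies over the upper end of that span. A next step of this class computed alike: its barrier at M06-2X/def2-TZVP plus the class's median, give or take 0.5 kcal/mol, is what to expect at ωB97M-V/def2-TZVP: it held in eight of ten or more of these steps. For this step the sum is 3.2 kcal/mol and the barrier at ωB97M-V/def2-TZVP 4.4 kcal/mol: 1.2 kcal/mol apart, outside the allowance; taken as it is, the barrier at M06-2X/def2-TZVP misses that at ωB97M-V/def2-TZVP by 0.2 kcal/mol; this step is itself among the 285 steps counted.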